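Question: what path does the calculation trace for `N#CC[C:6](CC#N)=[S+:5][O-:2].C[C:8]#[C:1]C(F)F>>C[C:8]1=[C:1](C(F)F)[O:2][S:5][C:6]1(CC#N)CC#N`, followed from the reactant end to the product end?

On the left, C6 of the sulfine carries two cyanomethyl groups and is doubly bonded to S5; S5 carries O2, and as drawn S5 has the formal positive charge and O2 the formal negative charge. Each cyano group stands on a methylene carbon next to C6. In the alkyne, C8 carries a methyl group and C1 carries a difluoromethyl group, with the triple bond between these two carbons. Both fluorines stand on the carbon next to C1.

The step drawn here, read from left to right, is a 1,3-dipolar cycloaddition of a sulfine (a thiocarbonyl oxide) to an alkyne.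

Two bonds form, C6-C8 and O2-C1. C6-S5 drops to a single bond, and C8-C1 drops to a double bond. On the right stands a ring of five atoms: C6, S5, O2, C1 and C8. In that drawn structure, C6 keeps both cyanomethyl groups, C8 keeps its methyl group, C1 keeps its difluoromethyl group, and S5 is bonded to both C6 and O2.

The drawing leaves open how high the step lies, where on the path its transition state stands and how the bond changes are spaced.

Energies are given in electronic energy at B3LYP-D3(BJ)/def2-SVP in the gas phase, unless something else is named, and a barrier is counted from the complex of the two partners. Bond orders are Wiberg bond orders in the IAO basis.

The atoms to look at are C6 and C8 on one side and O2 and C1 on the other, the pairs that end up bonded. In the calculation, at 26% of the stretch of the path in which the bonds change the electronic energy at B3LYP-D3(BJ)/def2-SVP in the gas phase is 21.7 kcal/mol above the complex of the two partners, with C6-C8 at 2.43 Å (bond order 0.20), O2-C1 at 2.23 Å (0.19).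

Where does the transition state lie? The transition state comes at 35% of the stretch of the path in which the bonds change. Judged by how far the bond changes have come, the transition state is early.

How high does it stand? The calculation gives a barrier of 22.9 kcal/mol in electronic energy above the complex of the two partners at B3LYP-D3(BJ)/def2-SVP in the gas phase. Beside it stands a barrier of 29.8 kcal/mol in electronic energy above the complex of the two partners at ωB97M-V/def2-TZVP//B3LYP-D3(BJ)/def2-SVP in the gas phase.

Do the bonds change in one stage or in more than one? Along the path the bonds change in one stage. On the two new bonds, C6-C8 reaches half of its change at 46% of the stretch of the path in which the bonds change, and O2-C1 reaches half of its change at 50% of that stretch.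

Turning back to C6-C8 and O2-C1, at 77% of the stretch of the path in which the bonds change the electronic energy at B3LYP-D3(BJ)/def2-SVP in the gas phase is 15.1 kcal/mol below the complex of the two partners, with C6-C8 at 1.79 Å (bond order 0.87), O2-C1 at 1.56 Å (0.89).

At 77% of that stretch the path is not yet at its end: the energy there lies 37.0 kcal/mol above the minimum at the product end of the path. The step as a whole has a -52.1 kcal/mol reaction energy in electronic energy between the minima at the two ends of the path at B3LYP-D3(BJ)/def2-SVP in the gas phase. The def2-SVP basis is too small for the bonds of oxidised sulfur. This step's reaction energy is better taken from ωB97M-V/def2-TZVP, which on the same geometries gives -44.4 kcal/mol.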